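Which groups sit on the reacting atoms of `C[O:4][C:5]1(C)C[CH2:6][C:3]1(C)O>>C[O:4][C:3](C)(O)[C:5]1(C)C[CH2:6]1`? C5 bears a methoxy group, through O4, and a methyl group; C3 bears a hydroxyl group and a methyl group; C6 is a methylene carbon. The steps classed with this one are steps that start from one molecule, taken from two public data sets and computed anew; they share one pattern of bonds with it: a carbon-carbon bond forms, a carbon-oxygen bond forms, a carbon-carbon bond breaks and a carbon-oxygen bond breaks. Membership goes by the changing bonds and by which of them share an atom, not by what else the molecule bears; the largest member has 10 non-hydrogen atoms.

What is the reactant? It is a cyclobutane, a saturated ring of four carbons. C3 and C5 are bonded to each other, C6 is bonded to C3, and a further methylene group, which carries no label, links C6 to C5. The two oxygen-bearing ring carbons are neighbours, and neither carries a hydrogen.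

Which bonds change? C5-O4 breaks and C3-O4 forms, which moves the methoxy group from C5 to its neighbour C3. C3-C6 breaks and C5-C6 forms, which moves the methylene carbon C6 the other way, from C3 to C5. All four changes belong to the same step, and at the saddle point the reacting atoms form a ring of four atoms.

What is new in the product? It has a cyclopropane ring made of C5, C6 and the unlabelled methylene group. C3 stands outside that ring as a substituent on C5 and bears the methoxy group beside its hydroxyl and methyl groups.

Both barriers are electronic energies in the gas phase, counted from the minimum at the reactant end of the path, on geometries from B3LYP-D3(BJ)/def2-SVP. This step's barrier is 80.1 kcal/mol at B3LYP-D3(BJ)/def2-SVP and 86.7 kcal/mol at ωB97M-V/def2-TZVP: it moves by +6.6 kcal/mol. Eight of ten of the 95 steps of its class computed alike show a move between +1.5 kcal/mol and +8.1 kcal/mol, with a median of +4.9 kcal/mol: this step lies inside that span. The barrier at ωB97M-V/def2-TZVP of a next step computed alike is estimated by its barrier at B3LYP-D3(BJ)/def2-SVP with the class's median added, give or take 3.4 kcal/mol: eight of ten or more of the counted steps lay inside. This step itself: 80.1 kcal/mol at B3LYP-D3(BJ)/def2-SVP against 86.7 kcal/mol at ωB97M-V/def2-TZVP, 6.6 kcal/mol apart; with the median added 85.0 kcal/mol, 1.7 kcal/mol apart: within the allowance. This step is itself among the 95 steps counted.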